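`Clc1cccc(/[N:3]=[CH:9]/[CH:6]=[N+:4]=[N-:1])c1`

The imine nitrogen N3 bears a phenyl ring with a chlorine in the meta position and is double-bonded to C9. Carbon C9 is bonded to C6, and C6 carries the diazo group, with N4 attached to it and N1 at the open end. Each of these two carbons bears one hydrogen. As drawn, the reaction is `Clc1cccc(/[N:3]=[CH:9]/[CH:6]=[N+:4]=[N-:1])c1>>Clc1cccc(-[n:3]2[n:1][n:4][cH:6][cH:9]2)c1`. As drawn, from left to right, this step is a ring closure of an alpha-diazoimine to a 1,2,3-triazole. The new bond is N3-N1. The product as drawn has a five-membered ring of three nitrogens and two carbons.

The forecaster pictured one motion in which the lone pair on N3 and the diazo pi system would reorganise. It reasoned that N3 would act as a good nucleophile toward an electrophilic N1. The chlorine on the ring should weaken that nucleophile slightly. The forecaster reasoned that rotation about C9-C6 would be needed to bring N3 and N1 close. It expected the barrier to come mainly from that rotation and from a partial loss of conjugation. The forecaster expected the product to lie below the reactant, since the high-energy diazo group would be consumed and an aromatic ring would be created.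

What follows is electronic energy at ωB97M-V/def2-TZVP on geometries from B3LYP-D3(BJ)/def2-SVP in the gas phase wherever nothing else is named, with each barrier counted from the reactant at its lowest located minimum. For the climb to the saddle point, the calculation gives a barrier of 9.8 kcal/mol in electronic energy above the reactant at its lowest located minimum at ωB97M-V/def2-TZVP//B3LYP-D3(BJ)/def2-SVP in the gas phase. The blind forecast of 15.0 kcal/mol for the barrier in electronic energy above the reactant at its lowest located minimum at ωB97M-V/def2-TZVP//B3LYP-D3(BJ)/def2-SVP in the gas phase lies 5.2 kcal/mol over the calculated value.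

The first correction brings a barrier of 9.7 kcal/mol in electronic energy with zero-point energy above the reactant at its lowest located minimum at ωB97M-V/def2-TZVP//B3LYP-D3(BJ)/def2-SVP in the gas phase. Enthalpy comes next, with a barrier of 9.1 kcal/mol in enthalpy above the reactant at its lowest located minimum at ωB97M-V/def2-TZVP//B3LYP-D3(BJ)/def2-SVP in the gas phase. The harmonic treatment then yields a barrier of 10.5 kcal/mol in free energy (harmonic, 1 atm) above the reactant at its lowest located minimum at ωB97M-V/def2-TZVP//B3LYP-D3(BJ)/def2-SVP in the gas phase. The treatment of low modes after Grimme gives each vibration an entropy between that of a harmonic oscillator and that of a free rotor, closer to the rotor the softer the vibration, while zero-point energy and enthalpy stay harmonic. With that treatment the calculation arrives at a barrier of 10.4 kcal/mol in free energy (low modes after Grimme, 1 atm) above the reactant at its lowest located minimum at ωB97M-V/def2-TZVP//B3LYP-D3(BJ)/def2-SVP in the gas phase. For the other standard state, the harmonic treatment gives a barrier of 10.5 kcal/mol in free energy (harmonic, 1 M) above the reactant at its lowest located minimum at ωB97M-V/def2-TZVP//B3LYP-D3(BJ)/def2-SVP in the gas phase. The low-mode treatment gives a barrier of 10.4 kcal/mol in free energy (low modes after Grimme, 1 M) above the reactant at its lowest located minimum at ωB97M-V/def2-TZVP//B3LYP-D3(BJ)/def2-SVP in the gas phase.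

The choice of functional and basis set is the remaining variable. On the geometries optimised at B3LYP-D3(BJ)/def2-SVP, the saddle point's and those of the minima on both sides, the barrier in electronic energy above the reactant at its lowest located minimum in the gas phase comes to 7.5 kcal/mol at B3LYP-D3(BJ)/def2-SVP, 10.7 kcal/mol at M06-2X/6-31G(d), 7.8 kcal/mol at PBE0-D3(BJ)/def2-SVP, 9.1 kcal/mol at ωB97X-D/def2-SVP and 9.8 kcal/mol at ωB97M-V/def2-TZVP. Set against the level of the geometries, going from B3LYP-D3(BJ)/def2-SVP to PBE0-D3(BJ)/def2-SVP//B3LYP-D3(BJ)/def2-SVP, in electronic energy in the gas phase, moves the barrier, counted from the reactant at its lowest located minimum, by 0.3 kcal/mol, which counts as about the same. In the same comparison, going from B3LYP-D3(BJ)/def2-SVP to ωB97X-D/def2-SVP//B3LYP-D3(BJ)/def2-SVP, in electronic energy in the gas phase, raises the barrier, counted from the reactant at its lowest located minimum, by 1.6 kcal/mol. The last of these comparisons is that going from B3LYP-D3(BJ)/def2-SVP to M06-2X/6-31G(d)//B3LYP-D3(BJ)/def2-SVP, in electronic energy in the gas phase, raises the barrier, counted from the reactant at its lowest located minimum, by 3.2 kcal/mol.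

The ring closure ends with a -17.4 kcal/mol reaction energy in electronic energy between the minima at the two ends of the path at B3LYP-D3(BJ)/def2-SVP in the gas phase. The same step carries a -22.1 kcal/mol reaction energy in electronic energy between the minima at the two ends of the path at ωB97M-V/def2-TZVP//B3LYP-D3(BJ)/def2-SVP in the gas phase. The triazole and the open chain show a -22.1 kcal/mol reaction energy in electronic energy between the separate, relaxed molecules of the two sides at ωB97M-V/def2-TZVP//B3LYP-D3(BJ)/def2-SVP in the gas phase. The blind forecast of -35.0 kcal/mol for the reaction energy in electronic energy between the separate, relaxed molecules of the two sides at ωB97M-V/def2-TZVP//B3LYP-D3(BJ)/def2-SVP in the gas phase lies 12.9 kcal/mol under the calculated value.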